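In the diene `[CH2:2]=[CH:6]/[CH:9]=[CH:7]/F` a fluorine atom sits on C7, one end of the four-carbon chain, while the other end, C2, is a plain methylene. In the second molecule, `O=C1CC[CH:4]=[C:1]1Br`, the double bond C1-C4 lies inside a five-membered ring; C1 carries the bromine atom and is attached to the carbonyl carbon, and C4 carries a hydrogen.

Which bonds must change? C2-C1 forms and C7-C4 forms. C6-C9 rises to a double bond. C2-C6 drops to a single bond, C9-C7 drops to a single bond, and C1-C4 drops to a single bond. The product is `O=C1CC[C@H]2[C@@H](F)C=CC[C@@]12Br`. At the transition state the reacting atoms form a ring of six atoms, and its shape is endo.

How high is the saddle point, and against what is its height counted? A convention comes before any number: what follows is electronic energy at ωB97M-V/def2-TZVP on geometries from B3LYP-D3(BJ)/def2-SVP in the gas phase wherever nothing else is named, with each barrier counted from the separated molecules.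

On that footing the climb comes out as a barrier of 19.5 kcal/mol in electronic energy above the separated molecules at ωB97M-V/def2-TZVP//B3LYP-D3(BJ)/def2-SVP in the gas phase.

What does the count show when it starts from the complex that the two partners form on meeting? For the same saddle point the calculation finds a barrier of 22.6 kcal/mol in electronic energy above the complex of the two partners at ωB97M-V/def2-TZVP//B3LYP-D3(BJ)/def2-SVP in the gas phase.

How far apart do the two starting points lie at the level that supplied the geometries? There, counted from the complex of the two partners the barrier in electronic energy at B3LYP-D3(BJ)/def2-SVP in the gas phase is 5.3 kcal/mol higher than counted from the separated molecules. One caution: in a basis of this size each partner borrows the other's basis functions once the two are close, which lowers the complex and the transition state by a few kcal/mol against the separated molecules (basis-set superposition).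

What do other levels make of the same geometries? Set side by side, keeping the structures of the saddle point and of the minima on both sides as B3LYP-D3(BJ)/def2-SVP gave them, the barrier in electronic energy above the separated molecules in the gas phase is 12.6 kcal/mol at B3LYP-D3(BJ)/def2-SVP, 10.8 kcal/mol at PBE0-D3(BJ)/def2-SVP, 16.6 kcal/mol at ωB97X-D/def2-SVP and 19.5 kcal/mol at ωB97M-V/def2-TZVP.

How does each of the two remaining levels stand against the geometry's own? In one case, going from B3LYP-D3(BJ)/def2-SVP to PBE0-D3(BJ)/def2-SVP//B3LYP-D3(BJ)/def2-SVP, in electronic energy in the gas phase, lowers the barrier, counted from the separated molecules, by 1.7 kcal/mol. In the other, going from B3LYP-D3(BJ)/def2-SVP to ωB97X-D/def2-SVP//B3LYP-D3(BJ)/def2-SVP, in electronic energy in the gas phase, raises the barrier, counted from the separated molecules, by 4.1 kcal/mol.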